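`C[C:5](C)=[N+:3]=[N-:9].CC(C)[C:6]#[C:7]C`

Study notes, diazo plus alkyne. Two bonds have to be made: C5-C6 and N9-C7. Nothing has to break outright as drawn. C5-N3 drops to a single bond, and C6-C7 goes from a triple to a double bond. The reaction as drawn, with the labels on: `C[C:5](C)=[N+:3]=[N-:9].CC(C)[C:6]#[C:7]C>>CC(C)[C:6]1=[C:7](C)[N:9]=[N:3][C:5]1(C)C`.

The step drawn here, read from left to right, is a 1,3-dipolar cycloaddition of a diazo compound to an alkyne.

Reading the left side: in `C[C:5](C)=[N+:3]=[N-:9]` the chain runs C5, N3, N9. C5 carries two methyl groups, N3 has the formal positive charge and N9 the formal negative one. In `CC(C)[C:6]#[C:7]C` the triple bond joins C6 and C7. C6 carries an isopropyl group and C7 a methyl group. The two ends of the chain are C5 and N9, and these are the atoms that take up the new bonds. C5 bonds to C6, the carbon with the isopropyl group, and N9 bonds to C7, the carbon with the methyl group.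

The right side is `CC(C)[C:6]1=[C:7](C)[N:9]=[N:3][C:5]1(C)C`. Its ring has five atoms: C5, C6, C7, N9 and N3. C5 keeps its two methyl groups and is now a ring carbon with four single bonds. C6 and C7 are joined by the ring's carbon-carbon double bond, and N3 and N9 are doubly bonded in the ring. The formal charges are gone.

A convention for these notes: what follows is electronic energy at B3LYP-D3(BJ)/def2-SVP in the gas phase, with each barrier counted from the complex of the two partners, wherever nothing else is named. And by bond order is meant the Wiberg bond order in the IAO basis.

What stays open is the path itself, so I follow it from the reactant end. For C5-C6 and N9-C7 on the computed path, once 25% of the stretch of the path in which the bonds change lies behind, the electronic energy at B3LYP-D3(BJ)/def2-SVP in the gas phase has come to 17.7 kcal/mol above the complex of the two partners; C5-C6 measures 2.38 Å (bond order 0.20), N9-C7 measures 2.37 Å (0.18).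

Where does the transition state lie? The transition state lies at 31% of the stretch of the path in which the bonds change.

How high does it stand? The calculation gives an 18.2 kcal/mol barrier at B3LYP-D3(BJ)/def2-SVP in the gas phase, in electronic energy, above the complex of the two partners, and right beside it a 19.8 kcal/mol barrier at ωB97M-V/def2-TZVP//B3LYP-D3(BJ)/def2-SVP in the gas phase, in electronic energy, above the complex of the two partners.

How far have the two forming bonds come at that saddle point? The two forming bonds have made 25% of their change in bond order at the transition state, on average: by that measure (under 40% early, over 60% late) it is early; where it lies on the way, in per cent of the stretch, is another measure. Along the path the bonds change in one stage.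

Beyond the saddle point, for C5-C6 and N9-C7 again, once 75% of the stretch of the path in which the bonds change lies behind, the electronic energy at B3LYP-D3(BJ)/def2-SVP in the gas phase has come to 11.3 kcal/mol below the complex of the two partners; C5-C6 measures 1.79 Å (bond order 0.83), N9-C7 measures 1.83 Å (0.77).

Note to self: the point at 75% of that stretch is not the path's end: its energy stands 37.2 kcal/mol above the minimum at the product end of the path. The step as a whole has a -48.5 kcal/mol reaction energy at B3LYP-D3(BJ)/def2-SVP in the gas phase, in electronic energy, between the minima at the two ends of the path.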